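`C[C:2]1(C)[O:3][CH:1]=[C:9]1c1cccc(Cl)c1`

Two methyl groups sit on C2, a chlorophenyl ring sits on C9, and C1 carries one hydrogen in the step as drawn: `C[C:2]1(C)[O:3][CH:1]=[C:9]1c1cccc(Cl)c1>>C[C:2](C)=[C:9](c1cccc(Cl)c1)[CH:1]=[O:3]`. O3 stands between C1 and C2, and C2 is joined to C9. The reactant is a four-membered ring that holds one oxygen.

Which bonds must change? O3-C2 breaks and the ring opens. C1-C9 drops to a single bond, C9-C2 rises to a double bond, and O3-C1 rises to a double bond. C1 ends up as the carbon of an aldehyde group on C9, and C2 keeps its two methyl groups. As drawn, from left to right, this step is a four-electron ring opening of a 2H-oxete.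

How high is the saddle point of this step, and where does the product lie against the reactant? The saddle point and the minima on both sides were optimised at B3LYP-D3(BJ)/def2-SVP, and each of the other levels here is a single point on those geometries. Here the level is B3LYP-D3(BJ)/def2-SVP in the gas phase, energies are told in electronic energy and a barrier is measured from the reactant at its lowest located minimum, save where something else is named. For this ring opening the calculation finds a 24.3 kcal/mol barrier above the reactant at its lowest located minimum, in electronic energy at B3LYP-D3(BJ)/def2-SVP in the gas phase. The step comes with a reaction energy of -18.8 kcal/mol between the reactant and the product, each at its lowest located minimum, in electronic energy at B3LYP-D3(BJ)/def2-SVP in the gas phase.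

What does PBE0-D3(BJ)/def2-SVP make of the same structures? The saddle point stands at a 28.1 kcal/mol barrier above the reactant at its lowest located minimum, in electronic energy at PBE0-D3(BJ)/def2-SVP//B3LYP-D3(BJ)/def2-SVP in the gas phase. The two minima are separated by a reaction energy of -14.7 kcal/mol between the reactant and the product, each at its lowest located minimum, in electronic energy at PBE0-D3(BJ)/def2-SVP//B3LYP-D3(BJ)/def2-SVP in the gas phase. Set against B3LYP-D3(BJ)/def2-SVP, PBE0-D3(BJ)/def2-SVP//B3LYP-D3(BJ)/def2-SVP raises the barrier, counted from the reactant at its lowest located minimum, by 3.8 kcal/mol; both barriers are in electronic energy in the gas phase.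

And with the other basis set, PBE0-D3(BJ)/def2-TZVP? This single point yields a 26.8 kcal/mol barrier above the reactant at its lowest located minimum, in electronic energy at PBE0-D3(BJ)/def2-TZVP//B3LYP-D3(BJ)/def2-SVP in the gas phase. For the opened product it yields a reaction energy of -15.0 kcal/mol between the reactant and the product, each at its lowest located minimum, in electronic energy at PBE0-D3(BJ)/def2-TZVP//B3LYP-D3(BJ)/def2-SVP in the gas phase. Set against B3LYP-D3(BJ)/def2-SVP, PBE0-D3(BJ)/def2-TZVP//B3LYP-D3(BJ)/def2-SVP raises the barrier, counted from the reactant at its lowest located minimum, by 2.5 kcal/mol; both barriers are in electronic energy in the gas phase.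

Now the two levels built on M06-2X, starting with M06-2X/6-311+G(d,p). The ring opening here has a 30.1 kcal/mol barrier above the reactant at its lowest located minimum, in electronic energy at M06-2X/6-311+G(d,p)//B3LYP-D3(BJ)/def2-SVP in the gas phase. Beside it stands a reaction energy of -17.1 kcal/mol between the reactant and the product, each at its lowest located minimum, in electronic energy at M06-2X/6-311+G(d,p)//B3LYP-D3(BJ)/def2-SVP in the gas phase. Set against B3LYP-D3(BJ)/def2-SVP, M06-2X/6-311+G(d,p)//B3LYP-D3(BJ)/def2-SVP raises the barrier, counted from the reactant at its lowest located minimum, by 5.8 kcal/mol; both barriers are in electronic energy in the gas phase.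

What does M06-2X/def2-TZVP give for the same saddle point? The computed step has a 30.4 kcal/mol barrier above the reactant at its lowest located minimum, in electronic energy at M06-2X/def2-TZVP//B3LYP-D3(BJ)/def2-SVP in the gas phase. Its product comes with a reaction energy of -16.2 kcal/mol between the reactant and the product, each at its lowest located minimum, in electronic energy at M06-2X/def2-TZVP//B3LYP-D3(BJ)/def2-SVP in the gas phase. Set against B3LYP-D3(BJ)/def2-SVP, M06-2X/def2-TZVP//B3LYP-D3(BJ)/def2-SVP raises the barrier, counted from the reactant at its lowest located minimum, by 6.1 kcal/mol; both barriers are in electronic energy in the gas phase.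

One level remains, ωB97X-D/6-311+G(d,p). On the same geometries the opening of the ring has a 27.6 kcal/mol barrier above the reactant at its lowest located minimum, in electronic energy at ωB97X-D/6-311+G(d,p)//B3LYP-D3(BJ)/def2-SVP in the gas phase. The step then closes with a reaction energy of -17.4 kcal/mol between the reactant and the product, each at its lowest located minimum, in electronic energy at ωB97X-D/6-311+G(d,p)//B3LYP-D3(BJ)/def2-SVP in the gas phase. Set against B3LYP-D3(BJ)/def2-SVP, ωB97X-D/6-311+G(d,p)//B3LYP-D3(BJ)/def2-SVP raises the barrier, counted from the reactant at its lowest located minimum, by 3.3 kcal/mol; both barriers are in electronic energy in the gas phase.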